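The step is drawn as `Cc1nn(CC[OH:9])c(C)c1Oc1cc(Cl)cc(Cl)c1.CC(C)[C:2](=O)[n+:4]1ccc(N2CCCC2)cc1.C[C:6](=O)[O-:3]>>Cc1nn(CC[O:9][C:2](=O)C(C)C)c(C)c1Oc1cc(Cl)cc(Cl)c1.C[C:6](=O)[OH:3].c1c[n:4]ccc1N1CCCC1`.

On the left stand three species. The substrate is a pyrazole with two methyl groups and a dichlorophenyl ether, and a two-carbon chain on one ring nitrogen ends in the hydroxyl group O9-H9. In the isobutyryl pyrrolidinopyridinium, the carbonyl carbon C2 is bonded to the ring nitrogen N4, which bears the formal positive charge. The acetate bears its formal negative charge on O3. On the right, O9-C2 forms and H9-O3 forms, while C2-N4 breaks and O9-H9 breaks. The products are an ester, acetic acid and the neutral pyrrolidinopyridine.

The change drawn is an acyl transfer from an acyl pyridinium ion to an alcohol, with a carboxylate taking the proton.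

How high should the barrier be, judged from the structures alone? The forecaster was given the drawings, the changing bonds, the method and what was asked, and no number. It reasoned that in the gas phase the acetate should lie tightly against the cation as an ion pair. That attraction would lower the energy of the reactants, and charge would have to be reorganised on the climb. The forecaster expected the pyrrolidino group to stabilise the cation and make C2 less electrophilic, which should raise the barrier somewhat. It also thought the group would make N4 a poorer leaving group than the nitrogen of an unsubstituted pyridine. The forecaster reasoned that acetate would make the alcohol more nucleophilic by removing its proton as O9 came near. That assistance was thought to offset the loss of ion-pair attraction.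

What lengths should the transition state have? The forecaster pictured a tetrahedral-like carbon at C2. It expected the forming O9-C2 bond to be advanced there because the oxygen should have alkoxide-like character. It also expected C2-N4 to be stretched beyond its normal length as the carbon became tetrahedral and the pyridine began to leave.

What energies does the calculation give? The measure is gas-phase electronic energy, from the starting minimum; at the start of the path the molecules form a single complex. Energies and geometries are those of OrbMol v2, which is a neural network potential. The potential stands in for ωB97M-V with def2-TZVPD. A small network trained on related steps at the potential's target DFT level corrected the electronic energies. Across the step lies a reaction energy that comes to -14.7 kcal/mol between the path's two minima, where the products remain together as one complex. For the climb, the calculation returns a barrier that comes to 4.6 kcal/mol. The blind guess of 11.0 kcal/mol for the barrier ended up 6.4 kcal/mol too high. The barrier is counted from one conformer and arrangement of the partners, and a lower one may exist.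

What does the attacking oxygen do? The bond orders are Wiberg's, taken from GFN2-xTB. The computed structure has an O9-C2 length of 1.92 Å at the transition state. The forecast of 1.70 Å for O9-C2 was 0.22 Å too short. The same bond carries a bond order of 0.34 for O9-C2. On the other side of the step stands an O9-C2 distance of 1.37 Å at the path's end.

Where does the proton H9 stand? The computed geometries set an O9-H9 distance of 1.01 Å at the reactant end beside O9-H9 measuring 1.17 Å at the saddle. Its bond to the acetate shows H9-O3 of length 1.25 Å in the transition state and an H9-O3 distance of 0.98 Å at the product end of the path. The two bond orders come as a bond order of 0.45 for O9-H9 in the transition structure and a bond order of 0.38 for H9-O3. The acetate's own carbon-oxygen bond carries a bond order of 1.34 for C6-O3.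

One question remains: what happens at the leaving ring nitrogen? Its bond to the acyl carbon carries a bond order of 0.81 for C2-N4. Computed values place a C2-N4 distance of 1.48 Å at the reactant end beside C2-N4 of length 1.54 Å in the transition state. The guess of 1.72 Å for C2-N4 lay 0.18 Å too long. Zero-point energy is not part of the electronic energies, while a hydrogen moves in this step. The path ends with the pyridine off the carbon, and a shallow adduct in between cannot be ruled out at the reference level.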